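I read the drawing: `c1(C(F)(F)F)cc(COC[C@@H]([N:3](CC(N)=O)CCC[CH2:9][Br:1])c2ccccc2)cc(C(F)(F)F)c1>>C(F)(c1cc(C(F)(F)F)cc(COC[C@H](c2ccccc2)[N+:3]2(CCC[CH2:9]2)CC(N)=O)c1)(F)F.[Br-:1]`. The forecaster pictured the lone pair on N3 attacking C9 from the rear and expelling bromide. What happens here is a displacement of bromide by an amine of the same chain, which closes a ring. I commit to what the structures show. N3-C9 forms and C9-Br1 breaks. The ring in the product has five atoms. The product nitrogen carries a positive formal charge, and bromide carries a negative one.

Now I go through the forecaster's case, one point at a time. The forecaster reasoned that two neutral groups would become an ion pair. It expected this to cost considerably, with nothing around to support the charges. A five-membered closure should be favourable, with only a few rotors frozen. The tether should bend the attack somewhat. The forecaster judged the nitrogen less nucleophilic because of the carbamoylmethyl group. The branched benzylic substituent should raise the barrier a little too. The large aryl groups should help to carry the charge. The forecaster argued that the amide hydrogens could reach the departing bromide and ease the charge separation. It concluded with one figure for the barrier. The forecaster reasoned that the bromide would leave with no outside help. It expected the carbon-bromine bond to stretch much beyond its normal length. The forming nitrogen-carbon bond should be fairly advanced, and it should remain clearly longer than the final ring bond.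

I turn to the calculation. Behind geometries and energies stands a neural network potential named OrbMol v2. Values are gas-phase free energy (Grimme's treatment of low modes, 298 K, 1 atm), counted from the reactant-side minimum, unless noted. I take the balance of the step before anything else: the calculation puts it at a reaction energy of 12.6 kcal/mol, between the minima at either end, where the products remain together as an ion pair. For the climb I get a 32.7 kcal/mol barrier. The blind forecast of 22.0 kcal/mol for the barrier lay 10.7 kcal/mol too low. The barrier belongs to one initial conformer.

Geometry comes next. I note C9-Br1 of length 1.95 Å at the reactant end. I also note N3-C9 at 1.52 Å at the end of the path. Those two give me my reference lengths. The bond orders are of Wiberg's kind, taken from GFN2-xTB. I read a bond order of 0.39 for N3-C9 at the saddle point and a bond order of 0.49 for C9-Br1. For the forming bond the computed structure has N3-C9 of length 1.98 Å at the saddle. The guess of 2.08 Å for N3-C9 turned out 0.10 Å too long. Now the bond to bromine: the same structure has C9-Br1 of length 2.56 Å at the transition state. The guess of 2.50 Å for C9-Br1 came out 0.06 Å too short. The potential was built to copy ωB97M-V/def2-TZVPD. The uphill reaction energy belongs to the gas phase. A polar solvent stabilises the ammonium and bromide ions, and there such a ring closure runs downhill.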